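The groups on the reacting atoms can be read straight off the drawing of the step, `CO[C:9]1=[CH:2][C:8](=O)[C@@H:7]1C(C)C>>CO/[C:9]([CH:2]=[C:8]=O)=[CH:7]/C(C)C`. The left side is `CO[C:9]1=[CH:2][C:8](=O)[C@@H:7]1C(C)C`, a cyclobutenone, with four carbons in one ring. C9 carries the methoxy group through its oxygen and is joined by a double bond to C2, which holds one hydrogen and no other substituent. C8 is the carbonyl carbon, bonded to C2 on one side and to C7 on the other. C7 is the one saturated ring carbon: it carries a hydrogen and the isopropyl group, its remaining ring bond goes to C9, and it is the one stereocentre of the molecule. The methoxy group and the isopropyl group thus stand on neighbouring ring atoms, and the carbonyl group is the other neighbour of C7.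

The right side is `CO/[C:9]([CH:2]=[C:8]=O)=[CH:7]/C(C)C`, an open chain with the same atoms, so one molecule goes in and one comes out, and nothing is lost or taken up. Set side by side, the two drawings say what has to happen. C8-C7 breaks, and with it the ring is lost. C2-C9 drops to a single bond. C8-C2 rises to a double bond, and C8 then holds two double bonds, one to C2 and one to oxygen: this end of the chain is a ketene. C9-C7 rises to a double bond, and C7 is a stereocentre no longer; it is now an alkene carbon that still carries its hydrogen and the isopropyl group. C9 keeps the methoxy group throughout, and the drawing places that group and the isopropyl group trans across the new double bond. The one hydrogen on C2 also stays where it is, so no hydrogen moves in this step. How high is the barrier to this ring opening?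

Energies are electronic, at B3LYP-D3(BJ)/def2-SVP; the barrier is counted from the minimum at the reactant end of the path; each number in a solvent rests on single points at the gas-phase geometries and is set against the gas phase; 0.5 kcal/mol or less counts as about the same. For this ring opening the calculation finds a barrier of 28.1 kcal/mol in the gas phase. For acetonitrile, the conductor-like model raises the barrier by 2.2 kcal/mol; SMD raises it by 2.2 kcal/mol. For toluene, the conductor-like model raises the barrier by 1.2 kcal/mol; SMD raises it by 1.4 kcal/mol. In the conductor-like model the barrier comes out 1.0 kcal/mol higher in acetonitrile than in toluene. Charges are IAO charges. The labelled atoms are the four ring carbons as drawn, C9, C2, C8 and C7, and at them C8-C7 breaks, C2-C9 drops to a single bond, and C8-C2 and C9-C7 each rise to a double bond. At the transition state the labelled atoms bear 0.19 e more charge, signs aside, than at the reactant end of the path. Take 100 steps computed alike whose labelled atoms bear over 0.10 e more charge, signs aside, at the transition state: acetonitrile in the conductor-like model lowers the barrier in 64 of them, leaves it about the same in 21 and raises it in 15; this step is among the 15 with the higher barrier; in SMD acetonitrile raises this step's barrier.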